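The first thought on seeing `[CH:2]#[N+:7][CH2-:8].CCC(=O)/[CH:4]=[CH:1]/C>>CCC(=O)[C@@H:4]1[CH2:8][N:7]=[CH:2][C@H:1]1C` goes to the ring on the right-hand side. It is a five-membered ring, and it holds one nitrogen atom. Closing it takes two new bonds, C2-C1 and C8-C4.

As drawn, from left to right, this step is a 1,3-dipolar cycloaddition of a nitrile ylide to an alkene.

Partner A is `[CH:2]#[N+:7][CH2-:8]`, which bears C2, N7 and C8, and partner B is `C/[CH:1]=[CH:4]/C(=O)CC`, which bears C1 and C4.

How high should the barrier be? The forecaster reasoned that partner A would have its highest occupied orbital lying very high. The ketone on partner B was thought to pull down the lowest empty orbital of that molecule. Partner A should then donate into partner B. That pairing should keep the barrier down, and the forecaster expected a step that needs little climbing from the separated molecules.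

Which of the two contacts should be the shorter one? The forecaster judged C8 to be the strongly nucleophilic end of partner A, probably mistakenly, since in a simple nitrile ylide that end is usually the nitrile carbon, here C2. On the forecaster's premise, the contact of C8 with C4 should be the shorter and the better developed of the two. The forecaster reasoned from the same premise that C2 would be the less nucleophilic end. The methyl group on C1 should also stand in the way of the approach, so the contact between C2 and C1 should stay the longer one.

Where on the path should the transition state lie? The forecaster reasoned that a strongly exothermic step with a low barrier would pass through a structure much like the reactants. It concluded that the transition state would be early.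

Now the calculation, and the height of the climb. Here the level is ωB97M-V/def2-TZVP//B3LYP-D3(BJ)/def2-SVP in the gas phase, energies are told in enthalpy and a barrier is measured from the separated molecules, save where something else is named. The step as a whole has a reaction energy of -68.9 kcal/mol at ωB97M-V/def2-TZVP//B3LYP-D3(BJ)/def2-SVP in the gas phase, in enthalpy, between the separate, relaxed molecules of the two sides. For the climb to the saddle point the calculation finds a 3.0 kcal/mol barrier at ωB97M-V/def2-TZVP//B3LYP-D3(BJ)/def2-SVP in the gas phase, in enthalpy, above the separated molecules. The blind forecast of 6.0 kcal/mol for the barrier in enthalpy above the separated molecules at ωB97M-V/def2-TZVP//B3LYP-D3(BJ)/def2-SVP in the gas phase lies 3.0 kcal/mol over the calculated value.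

That settles the height, and the two contacts come next. The optimised saddle point has C2-C1 at 2.26 Å at the transition state. The forecast of 2.40 Å for C2-C1 is 0.14 Å longer than the calculated value and counts as a hit. The same structure has C8-C4 at 2.77 Å. The forecast of 2.25 Å for C8-C4 is 0.52 Å shorter than the calculated value.

What do these contacts become in the ring? The computed path ends with C2-C1 at 1.51 Å at the product end of the path and C8-C4 at 1.57 Å.

How does the motion across the saddle point divide between the two contacts? The structure has a single imaginary frequency of 316i cm-1. Of the stretching of the two forming bonds in the imaginary mode, C2-C1 makes up 77%.

The last question is how far the bonds have come on the way to the ring. By bond order is meant the Wiberg bond order in the IAO basis, by charge the IAO charge, at B3LYP-D3(BJ)/def2-SVP. The saddle point carries a bond order of 0.29 for C2-C1 at the transition state and a bond order of 0.14 for C8-C4. The bonds C1-C4 and N7-C8 stand there with a bond order of 1.57 for C1-C4 and a bond order of 1.52 for N7-C8. C2-C1 has covered 29% of the way to its product bond order, and C8-C4 has covered 15% of the way to its product bond order. The guess that C8-C4 would be the shorter and the better developed contact does not hold. Along the path C2-C1 changes before C8-C4. On average the two forming bonds stand at 22% of their change in bond order at the transition state, and the structure has a synchronicity of 0.68 at the transition state. The blind forecast that the transition state would be early holds: the transition state is early.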